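Notes to self on the shift in `[H]/N=[CH:8]\[NH:4]/[C:1](N)=[C:7](\C)N>>[H]/N=[CH:8]\[C@@:7](C)(N)/[C:1](N)=[N:4]/[H]`. Start with what sits where in the reactant `[H]/N=[CH:8]\[NH:4]/[C:1](N)=[C:7](\C)N`. C8 is a methine carbon carrying an imine nitrogen, and it hangs on N4. N4 is an amine nitrogen with one hydrogen, bonded to C1. C1 bears an amino group and is double-bonded to C7. C7 bears a methyl group and another amino group. In the product `[H]/N=[CH:8]\[C@@:7](C)(N)/[C:1](N)=[N:4]/[H]` the C8 group has moved from N4 to C7.

The bond list reads straight off the drawings. C7-C8 forms. N4-C8 breaks. N4-C1 rises to a double bond, and C1-C7 drops to a single bond. C7 ends up with four substituents: the methyl group, the amino group, C1 and C8. At the transition state the reacting atoms N4, C1, C7 and C8 make a ring of four atoms.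

Now what someone would say from the structures alone. The forecaster reasoned that a tight four-centre arrangement should cost a lot. It thought the lone pair on N4 could push toward C1 as the bond to C8 stretches. The forecaster pictured C8 as an electrophilic fragment that would then be caught by C7, and it expected the amino groups to ease this polar route. The forecaster concluded that the barrier would still be high. It reasoned that the breaking bond should loosen before the long gap to C7 closes, so the breaking bond would change ahead of the forming one. The forecaster expected a late transition state. It also expected the path to run in two stages, a dissociation that would be followed by recombination through one transition state.

Conventions before any number: what follows is electronic energy at B3LYP-D3(BJ)/def2-SVP in the gas phase wherever nothing else is named, with each barrier counted from the minimum at the reactant end of the path. Also, the bond orders are of Wiberg's kind, in the IAO basis and the charges are IAO charges.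

Walking the path from the reactant end, the thing to look at is the gap between C7 and C8 against the bond that still ties C8 to N4: at 1% of the stretch of the path in which the bonds change the electronic energy at B3LYP-D3(BJ)/def2-SVP in the gas phase is 18.4 kcal/mol above the minimum at the reactant end of the path, with C7-C8 at 2.59 Å (bond order 0.04), N4-C8 at 1.41 Å (1.07).

Next question: where is the top? In the calculation the transition state comes at 63% of the stretch of the path in which the bonds change. The two distances to check there are the same pair: at 63% of the stretch of the path in which the bonds change the electronic energy at B3LYP-D3(BJ)/def2-SVP in the gas phase is 53.0 kcal/mol above the minimum at the reactant end of the path, with C7-C8 at 1.89 Å (bond order 0.54), N4-C8 at 1.60 Å (0.73). For the climb itself, the computed path has a barrier in electronic energy above the minimum at the reactant end of the path at B3LYP-D3(BJ)/def2-SVP in the gas phase that comes to 53.0 kcal/mol. The single-point check on the same geometry yields a barrier in electronic energy above the minimum at the reactant end of the path at ωB97M-V/def2-TZVP//B3LYP-D3(BJ)/def2-SVP in the gas phase that comes to 51.7 kcal/mol. On the height, the blind forecast of 38.0 kcal/mol for the barrier in electronic energy above the minimum at the reactant end of the path at B3LYP-D3(BJ)/def2-SVP in the gas phase lies 15.0 kcal/mol under the calculated value.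

Concerning where the top sits, the blind forecast that the transition state would be late does not hold: judged by how far the bond changes have come, the transition state is central.

How do the two bonds stand relative to each other? C7-C8 is half changed at 60% of the stretch of the path in which the bonds change, and N4-C8 is half changed at 69% of that stretch. At the transition state, C7-C8 is further along than N4-C8. As for the sequence, the blind forecast that N4-C8 would change before C7-C8 along the path has the numbers leaning against it: they put C7-C8 ahead, though not by enough on every measure for a firm call.

The forecast that the path would run in two stages does not hold: along the path the bonds change in one stage.

Last stop is the product end, where I want to see what remains between N4 and C8 and how C8 is attached to C7: at 99% of the stretch of the path in which the bonds change the electronic energy at B3LYP-D3(BJ)/def2-SVP in the gas phase is 19.0 kcal/mol above the minimum at the reactant end of the path, with C7-C8 at 1.60 Å (bond order 0.90), N4-C8 at 2.21 Å (0.09).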